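`[Au+:5]<-1(<-[C:1]2N(c3c(C)cccc3C)C=CN2c2c(cccc2C)C)<-[C:3](#[C:4]1c1c([NH2:2])ccc(c1)NC(=O)c1c(cc2ccccc2c1)O)C`

A: The hydroxynaphthoyl amide on the aryl ring, the methyl on C3 and the bond Au5-C1 all sit unchanged on both sides of the step.

`[Au+:5]<-1(<-[C:1]2N(c3c(C)cccc3C)C=CN2c2c(cccc2C)C)<-[C:3](#[C:4]1c1c([NH2:2])ccc(c1)NC(=O)c1c(cc2ccccc2c1)O)C>>[Au:5](<-[C:1]1N(C=CN1c1c(C)cccc1C)c1c(cccc1C)C)[C:4]1=[C:3](C)[NH2+:2]c2c1cc(NC(=O)c1c(O)cc3c(cccc3)c1)cc2`

B: At the start Au5 carries a dixylyl imidazolylidene carbene, and the alkyne C3-C4 sits side-on on that same gold. C4 carries the aryl ring, and the neighbouring ring carbon carries the amine N2.

A: What happens here is the closure of a five-membered ring by a neighbouring heteroatom on a gold-bound alkyne.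

B: In the drawing C3-N2 forms, and Au5-C3 breaks. In the end form, C4 is a vinyl carbon on Au5 with a double bond to C3, and C3 carries the methyl and N2. The new ring holds N2, C3, C4 and the aryl carbons that join them, and N2 is now an ammonium nitrogen.

A: Energies and coordinates were produced by OrbMol v2, which is a neural network potential.

B: The system is a singly charged cation, taken without a counterion.

A: What was forecast for this step?

B: The forecaster saw the drawing, the kind of step, the method and a note on the starting form, but no number. The forecaster took the side-on gold to draw electron density from C3 and C4, leaving C3 open to attack, with the methyl there steadying positive charge and letting the metal slip toward C4. It read N2 as an aniline nitrogen whose lone pair was partly shared with the ring, helped a little by the para amide nitrogen, and it judged that the strongly donating carbene made the gold less eager for electrons. It reasoned that attack from the face opposite gold, with the alkyne bending inward and the aniline losing conjugation, pointed to a barrier of middling height. In the product it weighed a new carbon-nitrogen bond and a strong gold-vinyl bond against a lost alkyne pi bond, but the charge stayed on an acidic ammonium nitrogen in a ring without true pyrrole aromaticity, and it foresaw only a mild descent. With that much bending and that mild a descent, it placed the saddle point centrally or a little late, with the gold well slipped toward C4.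

A: How high did the barrier come out?

B: OrbMol v2 was fitted to ωB97M-V/def2-TZVPD; a small network taught at this level on like steps corrected the electronic energies. Zero-point energy is left out of the electronic energies. The zero is the starting form, in gas-phase electronic energy. The path crosses a 14.0 kcal/mol barrier. The path was followed from one initial conformer. The forecast of 15.0 kcal/mol for the barrier came out 1.0 kcal/mol too high.

A: And the end of the path?

B: The second minimum sits 5.8 kcal/mol below the first, and the saddle point stands at 19.8 kcal/mol for the reverse step. For end minus start the forecast stood at -7.0 kcal/mol, 1.2 kcal/mol too low.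

A: How far had N2 come toward C3 at the saddle?

B: C3-N2 is 2.32 Å in the transition structure and 1.52 Å after the step. For C3-N2 in the transition state the guess came to 2.00 Å, 0.32 Å too short.

A: How far had the gold left C3 by then?

B: Au5-C3 is 2.24 Å before the step, 2.76 Å at the saddle point and 3.09 Å after the step. On Au5-C3 at the transition state the forecaster gave 2.70 Å, which is 0.06 Å too short.

A: What happens at C4 meanwhile?

B: Au5-C4 moves from 2.24 Å before the step to 2.08 Å at the saddle point and to 2.04 Å after the step. The angle Au5-C4-C3 is 74° before the step, 109° at the saddle point and 131° after the step. C4-C3 reads 1.26 Å in the transition state, against 1.23 Å before the step and 1.33 Å after the step.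

A: And on the carbene side of the gold?

B: Au5-C1 is 2.03 Å before the step, 2.03 Å at the saddle and 2.04 Å after the step, and the angle C1-Au5-C4 is 175° both at the saddle point and after the step.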